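`C=C[C:9]#[N+:1][O-:3].COC(=O)[C:8]#[C:5]C(F)(F)F`

Two bonds have to be made, C9-C8 and O3-C5, and none has to be broken outright, in the reaction `C=C[C:9]#[N+:1][O-:3].COC(=O)[C:8]#[C:5]C(F)(F)F>>C=C[c:9]1[n:1][o:3][c:5](C(F)(F)F)[c:8]1C(=O)OC`. The step drawn here, read from left to right, is a 1,3-dipolar cycloaddition of a nitrile oxide to an alkyne. The nitrile oxide is `C=C[C:9]#[N+:1][O-:3]`, a linear chain of three labelled atoms, C9, N1 and O3, with a triple bond between C9 and N1, a formal plus charge on N1 and a formal minus charge on O3. C9 also carries a vinyl group, whose two carbons take no label because neither of them gains a new bond. The alkyne is `COC(=O)[C:8]#[C:5]C(F)(F)F`, and its two ends carry different groups. C8, the end that meets C9, holds a methyl ester group through the carbonyl carbon. C5, the end that meets O3, holds a trifluoromethyl group. The product is `C=C[c:9]1[n:1][o:3][c:5](C(F)(F)F)[c:8]1C(=O)OC`, an isoxazole, whose five-membered ring runs C9, N1, O3, C5, C8 and back to C9. Its nitrogen and oxygen are neighbours in the ring, and neither carries a formal charge as drawn. Written with localised bonds, this ring has a double bond at C9-N1, which is drawn as a triple bond in the nitrile oxide. It has a second double bond at C8-C5, which is drawn as a triple bond in the alkyne.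

A barrier is counted from the separated molecules; one level serves throughout, B3LYP-D3(BJ)/def2-SVP, and the energies are electronic; the geometries are those optimised in the gas phase, and a solvent model enters by single-point energies on them. For this step the calculation gives a barrier of 6.2 kcal/mol in the gas phase and of 8.1 kcal/mol in a conductor-like polarizable continuum model of acetonitrile; the shift with the change of medium is +1.9 kcal/mol. Across the 285 steps counted in this class, eight of ten shifts lie from +1.1 kcal/mol to +2.9 kcal/mol, around a median of +2.0 kcal/mol; this step, itself counted, lies within that span. Where a further step of this class comes in, its barrier in the gas phase plus 2.0 kcal/mol stands for the one in the conductor-like model of acetonitrile; the margin that goes with the estimate is 0.9 kcal/mol, the span's greatest distance from the median; that margin is on the change of medium alone. This step's barrier by the rule is 6.2 kcal/mol plus 2.0 kcal/mol, which is 8.2 kcal/mol; computed in the conductor-like model of acetonitrile, the barrier is 8.1 kcal/mol; the two lie 0.1 kcal/mol apart, inside the margin; without the 2.0 kcal/mol of the rule the gap is 1.9 kcal/mol.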